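How high is the barrier of this step, and from where is it counted?

Start with the drawing: `FC(F)(F)/[C:4]([CH:5]=[CH2:3])=[CH:1]\CCC/[CH:7]=[CH:9]/F>>FC(F)(F)[C:4]1=[CH:5][CH2:3][C@H:9](F)[C@H:7]2CCC[C@H:1]12`. A trifluoromethyl group sits on C4, one of the inner carbons of the conjugated chain C3, C5, C4, C1. A single fluorine sits on C9, and C3 is a bare methylene end. Three methylene groups link C1 to C7. The step drawn here, read from left to right, is an intramolecular Diels-Alder reaction. Two bonds form, C3-C9 and C1-C7. C3-C5, C4-C1 and C9-C7 each drop to a single bond, and C5-C4 rises to a double bond. The product `F[C@H]1CC=C(C(F)(F)F)[C@H]2CCC[C@@H]21` holds a five-membered ring fused to a six-membered ring. The transition state of this path has the trans shape.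

What would one expect from these structures alone? The forecaster reasoned that the trifluoromethyl group would lower the electron richness of the diene. It reasoned that the lone fluorine would leave the other alkene unactivated. The forecaster argued that the short chain would have to fold to reach the diene end. It thought that the trans approach would be more twisted than a cis one, and it expected that to raise the barrier. For the overall energy, the forecaster reasoned that trading two pi bonds for two sigma bonds should carry the step downhill. It judged that the new five-membered ring and its trans fusion would give some of that back.

Here is the convention behind every energy that comes next: energies are given in electronic energy at ωB97M-V/def2-TZVP//B3LYP-D3(BJ)/def2-SVP in the gas phase and a barrier is counted from the reactant at its lowest located minimum, unless something else is named. The calculation finds a 24.9 kcal/mol barrier above the reactant at its lowest located minimum, in electronic energy at ωB97M-V/def2-TZVP//B3LYP-D3(BJ)/def2-SVP in the gas phase. The blind forecast of 28.0 kcal/mol for the barrier in electronic energy above the reactant at its lowest located minimum at ωB97M-V/def2-TZVP//B3LYP-D3(BJ)/def2-SVP in the gas phase came out 3.1 kcal/mol too high.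

The minimum at the reactant end of the path is a starting point of its own, and the count from there comes to a 24.9 kcal/mol barrier above the minimum at the reactant end of the path, in electronic energy at ωB97M-V/def2-TZVP//B3LYP-D3(BJ)/def2-SVP in the gas phase.

Now keep the structures as they are and vary the method: the barrier in electronic energy above the reactant at its lowest located minimum in the gas phase, always with the saddle point and the minima on both sides as optimised at B3LYP-D3(BJ)/def2-SVP, comes to 21.6 kcal/mol at B3LYP-D3(BJ)/def2-SVP, 25.7 kcal/mol at B3LYP/6-31G(d), 22.7 kcal/mol at B3LYP-D3(BJ)/def2-TZVP and 24.9 kcal/mol at ωB97M-V/def2-TZVP. Take the shifts one at a time. With B3LYP-D3(BJ)/def2-SVP as the reference, B3LYP/6-31G(d)//B3LYP-D3(BJ)/def2-SVP gives a barrier, counted from the reactant at its lowest located minimum, that is 4.1 kcal/mol higher, in electronic energy in the gas phase. Likewise, with B3LYP-D3(BJ)/def2-SVP as the reference, B3LYP-D3(BJ)/def2-TZVP//B3LYP-D3(BJ)/def2-SVP gives a barrier, counted from the reactant at its lowest located minimum, that is 1.1 kcal/mol higher, in electronic energy in the gas phase.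

The medium comes last. Going from the gas phase to a conductor-like polarizable continuum model of toluene at B3LYP-D3(BJ)/def2-SVP, in electronic energy, moves the barrier, counted from the reactant at its lowest located minimum, by 0.4 kcal/mol: the two values count as about the same. Next, going from the gas phase to the SMD (solvation model based on density) continuum model of toluene at B3LYP-D3(BJ)/def2-SVP, in electronic energy, moves the barrier, counted from the reactant at its lowest located minimum, by 0.7 kcal/mol: the two values count as about the same. Then, going from the gas phase to a conductor-like polarizable continuum model of acetonitrile at B3LYP-D3(BJ)/def2-SVP, in electronic energy, moves the barrier, counted from the reactant at its lowest located minimum, by 0.8 kcal/mol: the two values count as about the same. Finally, going from the gas phase to the SMD (solvation model based on density) continuum model of acetonitrile at B3LYP-D3(BJ)/def2-SVP, in electronic energy, lowers the barrier, counted from the reactant at its lowest located minimum, by 1.4 kcal/mol.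

Where does the step lead? The path ends with a -45.1 kcal/mol reaction energy between the minima at the two ends of the path, in electronic energy at ωB97M-V/def2-TZVP//B3LYP-D3(BJ)/def2-SVP in the gas phase. Beside it stands a -45.2 kcal/mol reaction energy between the reactant and the product, each at its lowest located minimum, in electronic energy at ωB97M-V/def2-TZVP//B3LYP-D3(BJ)/def2-SVP in the gas phase. The geometry's own level gives a -40.3 kcal/mol reaction energy between the minima at the two ends of the path, in electronic energy at B3LYP-D3(BJ)/def2-SVP in the gas phase. The blind forecast of -36.0 kcal/mol for the reaction energy in electronic energy between the reactant and the product, each at its lowest located minimum at ωB97M-V/def2-TZVP//B3LYP-D3(BJ)/def2-SVP in the gas phase came out 9.2 kcal/mol too high.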